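`C[N+:5](=[CH2:6])[N-:2]C(=O)C(F)(F)F.COC(OC)[C:4]#[CH:9]`

I have two bonds to make, C6-C4 and N2-C9, and the reaction as drawn is `C[N+:5](=[CH2:6])[N-:2]C(=O)C(F)(F)F.COC(OC)[C:4]#[CH:9]>>COC(OC)[C:4]1=[CH:9][N:2](C(=O)C(F)(F)F)[N:5](C)[CH2:6]1`. I read the dipole end of it: C6 is a methylene end, double-bonded to N5, and N5 carries a methyl group and a formal plus charge. N2 sits on N5, carries a formal minus charge and holds the trifluoroacetyl group. Now the other partner. C9 is the terminal carbon of the triple bond, and C4 bears the carbon with two methoxy groups.

C6-N5 drops to a single bond. C4-C9 ends as a double bond in the product. The ring closes through C4, C9, N2, N5 and C6, so I count five atoms, and both formal charges are gone. The step drawn here, read from left to right, is a 1,3-dipolar cycloaddition of an azomethine imine to an alkyne.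

I take the structures as they stand: the saddle point and the minima on both sides were optimised at B3LYP-D3(BJ)/def2-SVP. Every other level is a single point on those geometries. How high is the saddle point? How far does that number differ from level to level? Unless something else is named, barriers are counted from the separated molecules and given in electronic energy, in the gas phase, at B3LYP-D3(BJ)/def2-SVP.

I go through the levels by their names: one functional with three basis sets in turn, then the other functional with two. Going from B3LYP-D3(BJ)/def2-SVP to M06-2X/6-31G(d)//B3LYP-D3(BJ)/def2-SVP, in electronic energy in the gas phase, raises the barrier, counted from the separated molecules, by 2.9 kcal/mol. I move to the second basis set. Going from B3LYP-D3(BJ)/def2-SVP to M06-2X/6-311+G(d,p)//B3LYP-D3(BJ)/def2-SVP, in electronic energy in the gas phase, raises the barrier, counted from the separated molecules, by 5.0 kcal/mol. Then the third. Going from B3LYP-D3(BJ)/def2-SVP to M06-2X/def2-TZVP//B3LYP-D3(BJ)/def2-SVP, in electronic energy in the gas phase, raises the barrier, counted from the separated molecules, by 7.2 kcal/mol. Now the other functional. Going from B3LYP-D3(BJ)/def2-SVP to ωB97X-D/6-311+G(d,p)//B3LYP-D3(BJ)/def2-SVP, in electronic energy in the gas phase, raises the barrier, counted from the separated molecules, by 5.9 kcal/mol. One basis set remains. Going from B3LYP-D3(BJ)/def2-SVP to ωB97X-D/def2-TZVP//B3LYP-D3(BJ)/def2-SVP, in electronic energy in the gas phase, raises the barrier, counted from the separated molecules, by 7.9 kcal/mol.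

Those are the shifts, so now I want the barriers themselves, in the same order. I start from the level of the geometry. The saddle point stands at a 3.0 kcal/mol barrier above the separated molecules, in electronic energy at B3LYP-D3(BJ)/def2-SVP in the gas phase. Next comes a 5.9 kcal/mol barrier above the separated molecules, in electronic energy at M06-2X/6-31G(d)//B3LYP-D3(BJ)/def2-SVP in the gas phase. After that I write down an 8.0 kcal/mol barrier above the separated molecules, in electronic energy at M06-2X/6-311+G(d,p)//B3LYP-D3(BJ)/def2-SVP in the gas phase. The third basis set brings a 10.2 kcal/mol barrier above the separated molecules, in electronic energy at M06-2X/def2-TZVP//B3LYP-D3(BJ)/def2-SVP in the gas phase. On to the other functional, where I have an 8.9 kcal/mol barrier above the separated molecules, in electronic energy at ωB97X-D/6-311+G(d,p)//B3LYP-D3(BJ)/def2-SVP in the gas phase. The list closes with a 10.9 kcal/mol barrier above the separated molecules, in electronic energy at ωB97X-D/def2-TZVP//B3LYP-D3(BJ)/def2-SVP in the gas phase.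

One question is left: what does the whole step release, from the separated molecules to the ring? I keep the same order. The calculation starts with a reaction energy that comes to -64.9 kcal/mol between the separate, relaxed molecules of the two sides, in electronic energy at B3LYP-D3(BJ)/def2-SVP in the gas phase. Next comes a reaction energy that comes to -66.6 kcal/mol between the separate, relaxed molecules of the two sides, in electronic energy at M06-2X/6-31G(d)//B3LYP-D3(BJ)/def2-SVP in the gas phase. Then I note a reaction energy that comes to -60.2 kcal/mol between the separate, relaxed molecules of the two sides, in electronic energy at M06-2X/6-311+G(d,p)//B3LYP-D3(BJ)/def2-SVP in the gas phase. The third basis set brings a reaction energy that comes to -58.9 kcal/mol between the separate, relaxed molecules of the two sides, in electronic energy at M06-2X/def2-TZVP//B3LYP-D3(BJ)/def2-SVP in the gas phase. The other functional opens with a reaction energy that comes to -62.5 kcal/mol between the separate, relaxed molecules of the two sides, in electronic energy at ωB97X-D/6-311+G(d,p)//B3LYP-D3(BJ)/def2-SVP in the gas phase. I end on a reaction energy that comes to -61.8 kcal/mol between the separate, relaxed molecules of the two sides, in electronic energy at ωB97X-D/def2-TZVP//B3LYP-D3(BJ)/def2-SVP in the gas phase.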